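How high is the barrier of the step `COC[CH2:3][OH:4].N#CC[N:1]=[CH2:5]>>COC[CH:3]=[O:4].N#CC[NH:1][CH3:5]`, and what does its transition state look like?

The forecaster could see the structures, the bonds that change, the level and the medium; it could see no number of the calculation. The step drawn here, read from left to right, is an uncatalysed transfer of two hydrogens from an alcohol to an imine. Partner A is `COC[CH2:3][OH:4]`, which bears C3, H3, O4 and H4, and partner B is `[CH2:5]=[N:1]CC#N`, which bears N1 and C5. On partner A, C3 carries the methoxymethyl group, and on partner B, N1 carries the cyanomethyl group. In the drawing, H3-C3 and O4-H4 break, and H3-C5 and H4-N1 form. C3-O4 rises to a double bond and C5-N1 drops to a single bond, which turns partner A into the aldehyde `COCC=O` and partner B into the amine `CNCC#N`.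

The forecaster pictured H4 moving as a proton from O4 to N1 and H3 moving as a hydride from C3 to C5. It reasoned that protonation of N1 and hydride delivery to C5 would reinforce each other, since N1 could take up the charge building at C5. The forecaster argued that the cyanomethyl group would pull electron density from N1, which would make C5 more electrophilic and would lower the cost of the hydride transfer. It expected that same pull to reduce the basicity of N1 slightly. The forecaster judged partner A to be a fairly ordinary primary alcohol, and it reasoned that the methoxymethyl group would give the developing carbonyl no strong support. The forecaster reasoned that both bonds had to loosen at once, and it concluded that the electron-poor nitrogen would still keep the barrier down. The forecaster assumed that the exchange of alcohol and imine for aldehyde and amine would be roughly thermoneutral, and it concluded that the transition state should sit near the middle of the path. The forecaster pictured O4-H4 as already stretched beyond a normal hydroxyl bond, and it pictured H4-N1 as still longer than a formed amine bond.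

The calculation takes these questions in turn. The level is ωB97M-V/def2-TZVP//B3LYP-D3(BJ)/def2-SVP in the gas phase, the energies are given in electronic energy with zero-point energy and a barrier is counted from the separated molecules, unless something else is named. Going from the gas phase to the SMD (solvation model based on density) continuum model of acetonitrile at B3LYP-D3(BJ)/def2-SVP, in electronic energy, moves the barrier, counted from the separated molecules, by 0.2 kcal/mol: the two values count as about the same. Level after level on the same structures (the saddle point and the minima on both sides, from B3LYP-D3(BJ)/def2-SVP), the barrier in electronic energy with zero-point energy above the separated molecules in the gas phase reads 17.1 kcal/mol at B3LYP-D3(BJ)/def2-SVP, 19.9 kcal/mol at B3LYP-D3(BJ)/6-31G(d), 27.2 kcal/mol at M06-2X/6-311+G(d,p), 24.8 kcal/mol at M06-2X/6-31G(d) and 27.6 kcal/mol at ωB97M-V/def2-TZVP. The blind forecast of 31.0 kcal/mol for the barrier in electronic energy with zero-point energy above the separated molecules at ωB97M-V/def2-TZVP//B3LYP-D3(BJ)/def2-SVP in the gas phase proved 3.4 kcal/mol too high. For the whole step the calculation has a reaction energy of -5.4 kcal/mol in electronic energy with zero-point energy between the separate, relaxed molecules of the two sides at ωB97M-V/def2-TZVP//B3LYP-D3(BJ)/def2-SVP in the gas phase. At this level, the step is more downhill than the roughly thermoneutral exchange that the forecaster assumed.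

What does reaching the saddle point cost each partner? The electronic distortion energy of partner B at B3LYP-D3(BJ)/def2-SVP in the gas phase, 10.2 kcal/mol, is smaller than that of partner A, 51.3 kcal/mol. Contact between the two brings an electronic interaction energy of -41.8 kcal/mol between the two distorted partners at the transition state at B3LYP-D3(BJ)/def2-SVP in the gas phase. Of the two frontier pairings, the gap from the HOMO of partner A to the LUMO of partner B at B3LYP-D3(BJ)/def2-SVP, 6.2 eV, is smaller than the gap from the HOMO of partner B to the LUMO of partner A at B3LYP-D3(BJ)/def2-SVP, 8.9 eV. The saddle point itself has a single imaginary frequency of 1407i cm-1, and the path has a single stage.

Next come the distances around H4. The alcohol has an O4-H4 distance of 0.98 Å at the reactant end of the path, and the saddle point has an O4-H4 distance of 1.26 Å at the transition state. The forecast of 1.17 Å for O4-H4 proved 0.09 Å too short, which counts as a hit. The amine has an H4-N1 distance of 1.02 Å at the product end of the path, and the saddle point has an H4-N1 distance of 1.21 Å at the transition state. The forecast of 1.32 Å for H4-N1 proved 0.11 Å too long. H3 stands between its two carbons with an H3-C3 distance of 1.28 Å and an H3-C5 distance of 1.47 Å.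

The last question is the look of the transition state. Bond orders are Wiberg bond orders in the IAO basis and charges are IAO charges, at B3LYP-D3(BJ)/def2-SVP. The bond order of O4-H4 at the transition state, 0.38, is smaller than that of H3-C3, 0.56. The bond order of H3-C5 at the transition state, 0.37, is smaller than that of H4-N1, 0.52. At the transition state, O4-H4 and H4-N1 are about equally far along. H3-C3 and H3-C5 are about equally far along at the transition state. The four forming and breaking bonds have made 47% of their change in bond order on average at the transition state, and the saddle point has a synchronicity of 0.90 at the transition state. The blind forecast that the transition state would be central holds: the transition state is central.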